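Notes to self on a pair of alkyl shifts from oxygen to nitrogen. Reading the structures as drawn: in `C[N:2](C(N)=O)[O:6][CH2:3]C` the carbon C3 hangs on O6, and O6 is bonded to N2, which also carries a methyl group and the carbamoyl group. In the product `C[N+:2](C(N)=O)([O-:6])[CH2:3]C` C3 sits on N2, O6 has a formal negative charge and N2 a formal positive one. C3-N2 forms and C3-O6 breaks, while N2 and O6 are bonded to each other on both sides. The second member is `C[N:2](C(N)=O)[O:6][CH:3](C)C`, giving `C[N+:2](C(N)=O)([O-:6])[CH:3](C)C`. The one change is on C3 itself: a hydrogen there is replaced by a methyl group, right on the atom that swaps its bond.

Questions to keep open. What does the extra methyl group do to the barrier? Which of the two bonds at C3 has come further at each saddle point? Where does the charge sit?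

On the conventions: what follows is electronic energy at B3LYP-D3/TZVP in the gas phase wherever nothing else is named, with each barrier counted from the reactant as the data set optimised it on its own. The energies are the RGD1 data set's own, at B3LYP-D3/TZVP; the set assigned each saddle point to its reaction with a trained classifier and reports no path followed from any of them at a DFT level; bond orders and charges are ours, at B3LYP-D3(BJ)/def2-SVP on the data set's geometries. For the barriers, the calculation finds that from the hydrogen member to the methyl member the barrier in electronic energy at B3LYP-D3/TZVP in the gas phase (above the reactant as the data set optimised it on its own) goes down by 1.1 kcal/mol, from 81.3 kcal/mol to 80.2 kcal/mol.

Now the two saddle points side by side; the charges are IAO charges and the bond orders are of Wiberg's kind, in the IAO basis, at B3LYP-D3(BJ)/def2-SVP on the data set's geometries. The changed group stands on C3, and the bond it leaves is the one to O6. For each member: at the transition state of the hydrogen member, C3-O6 is further along than C3-N2, and at the transition state of the methyl member, C3-N2 is less advanced than C3-O6. How far have the bonds come overall? In the computed bond orders, the mean share of their change in bond order that the two forming and breaking bonds have made at the transition state of the methyl member, 62%, is larger than that at the transition state of the hydrogen member, 56%. On position, the transition state of the hydrogen member is central, whereas the transition state of the methyl member is late. How evenly do the two bonds change? Here the synchronicity at the transition state of the methyl member, 0.69, is smaller than that at the transition state of the hydrogen member, 0.79.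

Next, the product side of the step: the reaction energy in electronic energy at B3LYP-D3/TZVP in the gas phase (between the molecules of the two sides, each as the data set optimised it on its own) for the hydrogen member, 13.5 kcal/mol, is lower than that for the methyl member, 15.9 kcal/mol.

Then the charges on the three reacting atoms. On the carbon that carries the changed group, the charge on C3 at the transition state of the methyl member, 0.18 e, is more positive than that at the transition state of the hydrogen member, 0.03 e. On nitrogen, the charge on N2 at the transition state of the hydrogen member, 0.01 e, and that at the transition state of the methyl member, 0.01 e, are about the same. On oxygen, the charge on O6 at the transition state of the hydrogen member, -0.58 e, is more positive than that at the transition state of the methyl member, -0.63 e.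

Which of these charges goes with the barrier in this pair?

In this pair the lower barrier in electronic energy at B3LYP-D3/TZVP in the gas phase goes with the more negative charge on O6 at the transition state.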